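Which bonds are made and broken in `C1CC[CH2:1][C:4](C2CC2)([N+:6](=[O:3])[O-:7])C1>>[O:3]=[N:6][OH:7].C1CC[CH:1]=[C:4](C2CC2)C1`, and how far can I carry this step's numbers to a further one?

H1-O7 has to form, and H1-C1 and C4-N6 have to break. The step drawn here, read from left to right, is a five-centre loss of nitrous acid from a nitroalkane. Start on the left with the one molecule there, `[O:3]=[N+:6]([O-:7])[C:4]1(C2CC2)CCCC[CH2:1]1`. Its six-membered carbon ring holds C1 and C4 as neighbours. C4 carries no hydrogen: its four bonds go to C1, to its other ring neighbour, to a cyclopropyl group and to N6 of the nitro group. C1 carries two hydrogens, and H1 is one of them. N6 bears a formal plus charge, with a double bond to O3 and a single bond to O7, and O7 bears the formal minus charge. On the right stand two neutral molecules. One is nitrous acid, `[O:3]=[N:6][OH:7]`: H1 passes from C1 to O7, and N6 leaves C4 with both oxygens on it. The other is a cyclohexene, `C1CC[CH:1]=[C:4](C2CC2)C1`. C1-C4 rises to a double bond there, with one hydrogen on C1 and the cyclopropyl group on C4.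

Both levels are run on one set of geometries, from B3LYP-D3(BJ)/def2-SVP; reaction energies are differences between the separate, relaxed molecules of the two sides; all energies are electronic energies in the gas phase. This step's reaction energy reads 21.8 kcal/mol at M06-2X/def2-TZVP and 21.4 kcal/mol at ωB97M-V/def2-TZVP, a shift of -0.4 kcal/mol. Among the 94 steps counted for this class, the shift has its median at -0.6 kcal/mol; -0.9 kcal/mol to -0.1 kcal/mol holds eight of ten; not among those counted, this step lies inside that span. For a further step of this class, the estimate of the reaction energy at ωB97M-V/def2-TZVP is the value at M06-2X/def2-TZVP less 0.6 kcal/mol; 0.5 kcal/mol is the margin, that span's farthest reach from its median; that margin is on the change of level alone; 0.5 kcal/mol of margin on a median of 0.6 kcal/mol is more than half: what carries to a further step is the direction of the shift more than its size. On this step: 21.8 kcal/mol less 0.6 kcal/mol gives 21.2 kcal/mol, against 21.4 kcal/mol at ωB97M-V/def2-TZVP, a gap of 0.2 kcal/mol, inside the margin; taken over unchanged, the value at M06-2X/def2-TZVP would lie 0.4 kcal/mol from the one at ωB97M-V/def2-TZVP.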